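`CC(C)[C:4]1=[C:5](Cl)[C:10](=[O:8])[C:9](=[O:7])[O:2]1>>CC(C)[C:4]([C:5](Cl)=[C:10]=[O:8])=[O:2].[C-:9]#[O+:7]`

`Fc1cc(F)cc([C:4]2=[C:5](Cl)[C:10](=[O:8])[C:9](=[O:7])[O:2]2)c1>>[O+:7]#[C-:9].Fc1cc(F)cc([C:4](=[O:2])[C:5](Cl)=[C:10]=[O:8])c1`

The two reactions shown share their class: either one, taken from left to right as drawn, is a loss of carbon monoxide from a furan-2,3-dione to an alpha-oxoketene.

The single change between the two structures is the group on C4: an isopropyl group in the isopropyl member, a 3,5-difluorophenyl group in the 3,5-difluorophenyl member. On the left-hand side of each reaction stands one molecule, a five-membered ring of O2, C4, C5, C10 and C9, with O7 as the carbonyl oxygen on C9, O8 as the carbonyl oxygen on C10, and chlorine on C5. On the right-hand side stand two molecules: carbon monoxide, made up of C9 and O7, and an open chain in which C4 is a ketone carbon bearing O2, and C10, with O8, is the ketene carbon attached to C5. The bond changes are shared by both members. No bond on the right-hand side joins two atoms that are unconnected on the left. O2-C9 and C9-C10 are gone. O2-C4 rises to a double bond, C10-C5 rises to a double bond, C5-C4 drops to a single bond, and C9-O7 rises to a triple bond. On both sides of each reaction, the changed group stands directly on C4, an atom whose bonds to O2 and C5 change. The broken bond O2-C9 begins at O2, the neighbour of C4, and C9-C10 lies further off.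

Structures are not part of the comparison: reactants and products are those of B3LYP-D3(BJ)/def2-SVP, and so are the harmonic frequencies; the reaction energies compared come from the single level B3LYP-D3(BJ)/def2-SVP, for the gas phase; for both members the reaction energy is taken between the separate, relaxed molecules of the two sides, right-hand side less left-hand side; which member has the lower, that is the more negative, reaction energy is said only for differences above 1.0 kcal/mol; free energy is meant at 298.15 K, with each molecule as an ideal gas at 1 atm; one molecule ends as two in both reactions: translation and rotation are gained at the cost of vibration, a gain of entropy that the free energy counts and the electronic energy does not.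

The reaction energies in electronic energy are 25.3 kcal/mol (the isopropyl member) and 28.3 kcal/mol (the 3,5-difluorophenyl member); the difference comes to 3.0 kcal/mol, and the lower value belongs to the isopropyl member.

Taken in free energy, the reaction energy is 10.2 kcal/mol in the isopropyl member's case and 12.6 kcal/mol in the 3,5-difluorophenyl member's; the two differ by 2.4 kcal/mol, with the isopropyl member the lower.

The difference, the 3,5-difluorophenyl member's reaction energy less the isopropyl member's, is what a formal exchange would cost or give: the 3,5-difluorophenyl member's reaction forwards together with the isopropyl member's backwards.

The step from electronic energy to free energy changes the reaction energy of the isopropyl member by -15.1 kcal/mol and that of the 3,5-difluorophenyl member by -15.7 kcal/mol; the difference reads +3.0 kcal/mol in electronic energy and +2.4 kcal/mol in free energy and so changes by 0.6 kcal/mol.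

Within the class (387 counted pairs from 281 reactions), one reaction energy shifts by 15.7 kcal/mol and a pair's difference by 0.3 kcal/mol (median sizes); in eight pairs out of ten the difference changes by 0.6 kcal/mol at most; of 227 pairs with a lower member in electronic energy, that member is still the lower in free energy in 219, the other one in none, and the call is too close in 8; this pair is one of the pairs counted for the class.

If a further pair from the class is to be judged, the difference in free energy can be put equal to the one in electronic energy, a rule that is off by 0.6 kcal/mol or less eight times out of ten; the lower member stays the lower in 219 of 227 pairs that can be ranked; single reaction energies are shifted at least twice as much, 15.7 kcal/mol against 0.3 kcal/mol in the median; the counts compare one setting with the other and give no verdict on the harmonic treatment.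

This pair: a change of 0.6 kcal/mol in the difference, within the 0.6 kcal/mol that covers eight pairs in ten; in electronic energy as in free energy, the lower reaction energy belongs to the isopropyl member.

How often such an estimate holds was counted on some computed cases of the class; for further cases it may hold less often.

The electronic reaction energies are better taken from ωB97M-V/def2-TZVP, which on the same geometries gives +19.0 kcal/mol for the isopropyl member and +19.7 kcal/mol for the 3,5-difluorophenyl member. By those values the two reaction energies are too close to rank. In free energy, by the same corrections as above, they become +3.9 kcal/mol for the isopropyl member and +4.0 kcal/mol for the 3,5-difluorophenyl member, so there the two reaction energies are too close to rank.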